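Groups at the reacting atoms in `C[N:2]([SiH3:8])[C:4](OCC#N)=[O:7]>>C/[N:2]=[C:4](\OCC#N)[O:7][SiH3:8]`: N2 carries a methyl group and a silyl group, and it is joined to C4. C4 is the carbonyl carbon of a carbamate, with O7 as its carbonyl oxygen; its remaining bond goes to an ester oxygen, and that oxygen is joined through a methylene to a cyano group. Si8 has three hydrogens and is bonded to N2 as its one heavy neighbour. As drawn, from left to right, this step is a 1,3-shift of a silyl group from nitrogen to oxygen. Si8-N2 breaks and Si8-O7 forms in the same step. N2-C4 rises to a double bond, and C4-O7 drops to a single bond. In the product N2 bears the methyl group as its one substituent, O7 bears the silyl group, and C4 carries two single-bonded oxygens beside its double bond to nitrogen. The geometries come from B3LYP-D3(BJ)/def2-SVP; the barriers, electronic energies in the gas phase, count from the reactant at its lowest located minimum. This step's barrier reads 22.1 kcal/mol at B3LYP-D3(BJ)/def2-SVP and 21.3 kcal/mol at B3LYP-D3(BJ)/def2-TZVP, a move by -0.8 kcal/mol. In its class, 185 steps computed alike, the same change comes to -0.5 kcal/mol in the median and to between -0.9 kcal/mol and -0.2 kcal/mol in eight of ten: this step lies inside that span. What carries over to a next step computed alike is the barrier at B3LYP-D3(BJ)/def2-SVP plus the class's median, with an allowance of 0.4 kcal/mol, as an estimate of the barrier at B3LYP-D3(BJ)/def2-TZVP: it held in eight of ten or more of these steps. Taken as it is, this step's barrier at B3LYP-D3(BJ)/def2-SVP misses the one at B3LYP-D3(BJ)/def2-TZVP by 0.8 kcal/mol; adding the median gives 21.6 kcal/mol and leaves 0.3 kcal/mol: within the allowance. The 185 steps counted include this step.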